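`C/[CH:9]=[CH:6]/[CH2:8][SiH2:2]c1cccc(Cl)c1`

The bond to be made is Si2-C9 and the bond to be broken is Si2-C8, in the step drawn as `C/[CH:9]=[CH:6]/[CH2:8][SiH2:2]c1cccc(Cl)c1>>C[C@@H:9]([CH:6]=[CH2:8])[SiH2:2]c1cccc(Cl)c1`. As drawn, from left to right, this step is a 1,3-silyl shift of an allylsilane.

Take the left side atom by atom. Si2 carries two hydrogens and a benzene ring with a chlorine at the meta position, and its fourth bond goes to C8, a methylene carbon. C8 is joined to C6, and C6 is joined by a double bond to C9, which bears the methyl group. So C8, C6 and C9 make a chain of three carbons, with silicon on one terminus. On the right side silicon sits on the other terminus, C9, and C8 is a methylene end of a double bond. Silicon, the methyl group, a hydrogen and C6 are four different substituents on C9, so C9 is a stereocentre on the right side.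

Count the bonds at Si2 on both sides: four on the left, four on the right, and only the partner among the carbons changes. Check the carbons too: the chain plus the methyl group makes four on each side, outside the ring. The carbon chain has to change as well: C8-C6 rises to a double bond, and C6-C9 drops to a single bond.

A drawing vouches for connections and for nothing else. Distances and energies have to come from the calculation. Energies are given in electronic energy at B3LYP-D3(BJ)/def2-SVP in the gas phase, unless something else is named, and a barrier is counted from the minimum at the reactant end of the path. The bond orders are of Wiberg's kind, in the IAO basis. The path runs in one stage.

How far does Si2 stand from C9 near the start, and how firmly is it tied to C8? At 2% of the stretch of the path in which the bonds change the electronic energy at B3LYP-D3(BJ)/def2-SVP in the gas phase is 27.0 kcal/mol above the minimum at the reactant end of the path, with Si2-C9 at 2.78 Å (bond order 0.04), Si2-C8 at 1.93 Å (0.80).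

Where does the transition state lie? The transition state lies at 52% of the stretch of the path in which the bonds change.

Is it early, central or late, and by which measure? The two forming and breaking bonds have made 52% of their change in bond order at the transition state, on average: by that measure (under 40% early, over 60% late) it is central; where it lies on the way, in per cent of the stretch, is another measure.

What does passing that point cost? The calculation finds a barrier in electronic energy above the minimum at the reactant end of the path at B3LYP-D3(BJ)/def2-SVP in the gas phase that comes to 48.0 kcal/mol. Beside it stands a barrier in electronic energy above the minimum at the reactant end of the path at ωB97M-V/def2-TZVP//B3LYP-D3(BJ)/def2-SVP in the gas phase that comes to 45.5 kcal/mol.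

What do Si2-C9 and Si2-C8 look like at that point? At 52% of the stretch of the path in which the bonds change the electronic energy at B3LYP-D3(BJ)/def2-SVP in the gas phase is 48.0 kcal/mol above the minimum at the reactant end of the path, with Si2-C9 at 2.29 Å (bond order 0.29), Si2-C8 at 2.33 Å (0.27).

The point at 52% of that stretch is not the path's end: its energy stands 44.7 kcal/mol above the minimum at the product end of the path. The step carries a reaction energy in electronic energy between the minima at the two ends of the path at B3LYP-D3(BJ)/def2-SVP in the gas phase that comes to 3.3 kcal/mol.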